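Bonds to sort out in `Clc1ccccc1[C:6]#[N+:9][CH-:2][C:4](C1CC1)=[O:8]>>Clc1ccccc1-[c:6]1[o:8][c:4](C2CC2)[cH:2][n:9]1`: C6-O8 has to form, and nothing is drawn as breaking. As drawn, from left to right, this step is a ring closure of a C-acyl nitrile ylide to an oxazole. The rest is reorganisation of bonds already present. C4-O8 drops to a single bond, and C2-C4 rises to a double bond. C6-N9 starts as a drawn triple bond and ends as a bond of the new ring. The formal plus on N9 and the formal minus on C2 are gone in the product. That product is a neutral five-membered ring.

What sits where: C6 carries the aryl ring, with its chlorine next to the point of attachment, C4 carries the cyclopropyl group, and C2 carries one hydrogen. So the chain C6, N9, C2, C4, O8 closes on itself, and the carbonyl oxygen ends up bonded to the carbon that bears the aryl ring.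

Open points for later me. How far apart are O8 and C6 at the saddle point? Has the new bond got anywhere by then, and where do its neighbours stand? What happens to the charges on the two atoms that meet? How high is the climb, and where does the path end?

Charges are IAO charges and bond orders are Wiberg bond orders in the IAO basis, at B3LYP-D3(BJ)/def2-SVP. The saddle point has a C6-O8 distance of 2.44 Å at the transition state. For scale, the closed ring carries a C6-O8 distance of 1.38 Å at the product end of the path. At the saddle point the new bond shows a bond order of 0.18 for C6-O8 at the transition state. C6-O8 stands at 12% of its change in bond order. Around it, the forming ring holds a bond order of 1.22 for C2-C4, a bond order of 2.19 for C6-N9 and a bond order of 1.57 for C4-O8. This is an early transition state.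

Now the two atoms that meet, reactant against saddle point. The carbon end has C6 with a charge of 0.17 e at the reactant end of the path and C6 with a charge of 0.21 e at the transition state. The oxygen end has O8 with a charge of -0.51 e at the reactant end of the path and O8 with a charge of -0.51 e at the transition state.

Then the energies. The level is ωB97M-V/def2-TZVP//B3LYP-D3(BJ)/def2-SVP in the gas phase, the energies are given in electronic energy and a barrier is counted from the minimum at the reactant end of the path, unless something else is named. The climb to the saddle point comes out as a 1.0 kcal/mol barrier above the minimum at the reactant end of the path, in electronic energy at ωB97M-V/def2-TZVP//B3LYP-D3(BJ)/def2-SVP in the gas phase. And the step as a whole ends with a -42.2 kcal/mol reaction energy between the minima at the two ends of the path, in electronic energy at ωB97M-V/def2-TZVP//B3LYP-D3(BJ)/def2-SVP in the gas phase.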